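`C/[CH:2]=[CH:4]/[CH:8]=[CH:1]\[C:5](c1ccccn1)=[C:7]=[O:9]`

At the reactant end of the path the reacting atoms form an open chain that runs C2, C4, C8, C1, C5, C7 and on to O9. C2 carries a methyl group and a hydrogen, and C5 carries a pyridyl ring. Double bonds join C2 to C4 and C8 to C1, and C7 is the central carbon of a ketene unit, doubly bonded to both C5 and O9. C2 and C7 stand at the two ends of this run of carbons, so a bond between them closes a ring.

The step as drawn is `C/[CH:2]=[CH:4]/[CH:8]=[CH:1]\[C:5](c1ccccn1)=[C:7]=[O:9]>>C[C@@H:2]1[CH:4]=[CH:8][CH:1]=[C:5](c2ccccn2)[C:7]1=[O:9]`. The step drawn here, read from left to right, is a six-electron ring closure of a dienylketene to a cyclohexa-2,4-dienone.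

The drawn product contains a six-membered carbocycle that carries a ketone, a methyl group and a pyridyl ring. One bond forms, C7-C2, and it closes that ring. C4-C2 drops to a single bond, C8-C4 rises to a double bond, C1-C8 drops to a single bond, C5-C1 rises to a double bond and C7-C5 drops to a single bond. In the product, double bonds join C4 to C8 and C1 to C5, and the ketone carbon C7 sits between C5 and C2. The methyl group stays on C2, the pyridyl ring stays on C5 and O9 stays on C7. C2 is a stereocentre in the drawn product, bonded to C4, C7, the methyl group and a hydrogen.

What the drawing leaves open is the path itself. The level is B3LYP-D3(BJ)/def2-SVP in the gas phase and the energies are given in electronic energy, unless something else is named; a barrier is counted from the minimum at the reactant end of the path. Bond orders are Wiberg bond orders in the IAO basis and charges are IAO charges.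

The atoms to look at are C7 and C2. 26% into the stretch of the path in which the bonds change, the electronic energy at B3LYP-D3(BJ)/def2-SVP in the gas phase stands at 3.3 kcal/mol above the minimum at the reactant end of the path; C7-C2 is 2.44 Å long (bond order 0.13).

Where does the transition state lie? The transition state lies at 44% of the stretch of the path in which the bonds change.

How high is the barrier? The calculation finds a 4.3 kcal/mol barrier in electronic energy above the minimum at the reactant end of the path at B3LYP-D3(BJ)/def2-SVP in the gas phase, and beside it an 8.2 kcal/mol barrier in electronic energy above the minimum at the reactant end of the path at ωB97M-V/def2-TZVP//B3LYP-D3(BJ)/def2-SVP in the gas phase.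

How far has the bond change come at the transition state? Judged by how far the bond change has come at the transition state, 25% (under 40% early, over 60% late), the transition state is early; the per cent of the stretch says where it lies on the way, which is another measure. Along the path the bonds change in one stage.

How far along the stretch does C7-C2 reach the midpoint of its change? C7-C2 is half changed at 60% of the stretch of the path in which the bonds change.

C7 and C2 are again the atoms to look at. 74% into the stretch of the path in which the bonds change, the electronic energy at B3LYP-D3(BJ)/def2-SVP in the gas phase stands at 5.6 kcal/mol below the minimum at the reactant end of the path; C7-C2 is 1.90 Å long (bond order 0.69). At 74% of that stretch the path is not yet at its end: the energy there lies 23.9 kcal/mol above the minimum at the product end of the path. The calculation gives a -29.5 kcal/mol reaction energy in electronic energy between the minima at the two ends of the path at B3LYP-D3(BJ)/def2-SVP in the gas phase.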